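Five atoms make up the ring in which the bonds change, and the methyl member shows them all: `C[CH:8]=[N+:2]=[N-:5].O=S(=O)(c1ccc(Cl)cc1)[C:1]#[N:4]>>C[C@@H:8]1[N:2]=[N:5][N:4]=[C:1]1S(=O)(=O)c1ccc(Cl)cc1`. C8, N2 and N5 stand in a chain in `C[CH:8]=[N+:2]=[N-:5]`; C1 and N4 are the two ends of the cyano group in `[N:4]#[C:1]S(=O)(=O)c1ccc(Cl)cc1`. C8 bonds to C1 and N5 bonds to N4, so two bonds form and the ring closes. C8-N2 drops to a single bond.

The hydrogen member differs in one group: `[CH2:8]=[N+:2]=[N-:5]` meets the same partner, and hydrogen stands where the methyl group stood. That group sits on C8. C8 is an atom that gains a bond in this step. What does the change do to the barrier? What does it do to the new bond at C8, and to the other new bond in the ring?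

The barrier comes first. Energies are given in electronic energy at ωB97M-V/def2-TZVP//B3LYP-D3(BJ)/def2-SVP in the gas phase, unless something else is named, and a barrier is counted from the separated molecules. In the calculation, from the hydrogen member to the methyl member the barrier in electronic energy above the separated molecules at ωB97M-V/def2-TZVP//B3LYP-D3(BJ)/def2-SVP in the gas phase goes down by 2.8 kcal/mol, from 6.2 kcal/mol to 3.4 kcal/mol.

Next come the transition states, and with them the new bond on the changed atom. How far has C8-C1 come in each member, set beside N5-N4? Bond orders are Wiberg bond orders in the IAO basis, at B3LYP-D3(BJ)/def2-SVP. Take the hydrogen member: C8-C1 is further along than N5-N4 at the transition state of the hydrogen member. Turning to the methyl member, C8-C1 is further along than N5-N4 at the transition state of the methyl member.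

Where on the path do the two saddle points stand? The transition state is early in both members.

How do the shares of bond change and the evenness of the two new bonds compare between the members? The two members are about the same in the mean share of their change in bond order that the two forming bonds have made, the share of its change in bond order that C8-C1 has made, the share of its change in bond order that N5-N4 has made and the synchronicity, all at the transition state.

Where does the step end? Each product holds a five-membered ring, `C[C@@H:8]1[N:2]=[N:5][N:4]=[C:1]1S(=O)(=O)c1ccc(Cl)cc1` from the methyl member and `O=S(=O)([C:1]1=[N:4][N:5]=[N:2][CH2:8]1)c1ccc(Cl)cc1` from the hydrogen member, with N4 doubly bonded to C1 and N2 doubly bonded to N5. For these two products, the reaction energy in electronic energy between the separate, relaxed molecules of the two sides at ωB97M-V/def2-TZVP//B3LYP-D3(BJ)/def2-SVP in the gas phase for the methyl member, -27.6 kcal/mol, is lower than that for the hydrogen member, -24.5 kcal/mol.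

One question remains: how does the pair of barriers look at the level used for the geometries? There, the barrier in electronic energy above the separated molecules at B3LYP-D3(BJ)/def2-SVP in the gas phase for the hydrogen member, 0.6 kcal/mol, is higher than that for the methyl member, -3.4 kcal/mol.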